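Here is the step, `C/[CH:8]=[CH:4]\[CH:2]=[CH2:1].CN(C)C(=O)[CH:6]=[CH2:9]>>CN(C)C(=O)[C@H:6]1[CH2:1][CH:2]=[CH:4][C@H:8](C)[CH2:9]1`: which bonds have to be made and broken, and how high is its barrier?

The step drawn here, read from left to right, is a Diels-Alder reaction.

Two bonds have to be made: C1-C6 and C8-C9. None of the drawn bonds breaks outright. Three bonds drawn double on the left each drop to a single bond: C1-C2, C4-C8 and C6-C9. C2-C4, drawn single on the left, rises to a double bond.

Now the two molecules. The first is a five-carbon diene, with its two double bonds joined through C2-C4. Its end C1 is a bare methylene. Its other end, C8, carries one hydrogen and a methyl group, and the double bond at C8 is drawn cis: the methyl group and C2 stand on the same side of it. The second molecule is an acrylamide whose nitrogen carries two methyl groups. C9 is its bare methylene end, and C6 carries one hydrogen and the dimethylamide group, bonded to C6 through the carbonyl carbon. So C1 meets the amide-bearing carbon C6, and the methyl-bearing carbon C8 meets the methylene end C9.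

The transition state of this step is endo, with the diene s-cis, and at the saddle point C1, C2, C4, C8, C9 and C6 form a ring of six reacting atoms.

The product holds a new six-membered carbon ring with one double bond, C2-C4. C1 and C9 are ring methylenes, C6 bears the dimethylamide group, C8 bears the methyl group, and both of these carbons are drawn as stereocentres.

On geometries from B3LYP-D3(BJ)/def2-SVP throughout: electronic energies in the gas phase, with barriers from the separated molecules. The barrier of this step: 27.3 kcal/mol at B3LYP/def2-SVP; 15.7 kcal/mol at B3LYP-D3(BJ)/def2-SVP; the move, -11.6 kcal/mol. Over 3,831 steps of the class, computed alike, that change has a median of -10.5 kcal/mol; its middle eight tenths run from -12.3 kcal/mol to -9.0 kcal/mol: this step lies inside that span. A next step of this class computed alike: its barrier at B3LYP/def2-SVP plus the class's median, give or take 1.8 kcal/mol, is what to expect at B3LYP-D3(BJ)/def2-SVP: it held in eight of ten or more of these steps. Tried on this step: 16.8 kcal/mol expected, 15.7 kcal/mol found at B3LYP-D3(BJ)/def2-SVP: off by 1.1 kcal/mol, inside the allowance.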